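Start with what you can read off the drawing, `CC[C:3](=[O:1])/[C:6](C(=O)C(F)(F)F)=[C:8](/C)[O:5][C:7](C)=O>>CC/[C:3]([O:1][C:7](C)=O)=[C:6](\C(=O)C(F)(F)F)[C:8](C)=[O:5]`. On the left, C3 carries an ethyl group and the carbonyl oxygen O1. Next to it stands C6, which bears a trifluoroacetyl group and is double-bonded to C8. C8 carries a methyl group and O5, and O5 carries the acetyl group through its carbonyl carbon C7. Walk from O1 through C3, C6 and C8 and you reach O5. What is different on the right? The acetyl group now stands on O1.

As drawn, from left to right, this step is a 1,5-shift of an acyl group between the two oxygens of an enol ester of a 1,3-dicarbonyl compound.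

Which bonds does that involve? O1-C7 forms and O5-C7 breaks. In the same step, as drawn, C3-C6 rises to a double bond, C6-C8 drops to a single bond, O1-C3 drops to a single bond, and C8-O5 rises to a double bond.

Two questions are open for you now. How high is the saddle point between these two structures? And how far does that number differ from level to level? The saddle point and the minima on both sides were optimised at B3LYP-D3(BJ)/def2-SVP, and every other level here is a single point on those geometries. What follows is electronic energy at B3LYP-D3(BJ)/def2-SVP in the gas phase wherever nothing else is named, with each barrier counted from the reactant at its lowest located minimum.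

For the passage of the acetyl group, the calculation gives a 10.6 kcal/mol barrier in electronic energy above the reactant at its lowest located minimum at B3LYP-D3(BJ)/def2-SVP in the gas phase. For the two sides of the step, you get a reaction energy in electronic energy between the separate, relaxed molecules of the two sides at B3LYP-D3(BJ)/def2-SVP in the gas phase that comes to 0.5 kcal/mol.

Now keep the basis set and turn to the other functional. What does PBE0-D3(BJ)/def2-SVP give for this saddle point? You find a 10.4 kcal/mol barrier in electronic energy above the reactant at its lowest located minimum at PBE0-D3(BJ)/def2-SVP//B3LYP-D3(BJ)/def2-SVP in the gas phase. In electronic energy in the gas phase, the change from B3LYP-D3(BJ)/def2-SVP to PBE0-D3(BJ)/def2-SVP//B3LYP-D3(BJ)/def2-SVP moves the barrier, counted from the reactant at its lowest located minimum, by 0.2 kcal/mol, which counts as about the same. Beside it stands a reaction energy in electronic energy between the separate, relaxed molecules of the two sides at PBE0-D3(BJ)/def2-SVP//B3LYP-D3(BJ)/def2-SVP in the gas phase that comes to 0.8 kcal/mol.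

Then keep that functional and turn to the basis set. What does PBE0-D3(BJ)/def2-TZVP give? The saddle point comes out with a 10.8 kcal/mol barrier in electronic energy above the reactant at its lowest located minimum at PBE0-D3(BJ)/def2-TZVP//B3LYP-D3(BJ)/def2-SVP in the gas phase. Beside it stands a reaction energy in electronic energy between the separate, relaxed molecules of the two sides at PBE0-D3(BJ)/def2-TZVP//B3LYP-D3(BJ)/def2-SVP in the gas phase that comes to 0.4 kcal/mol. In electronic energy in the gas phase, the change from B3LYP-D3(BJ)/def2-SVP to PBE0-D3(BJ)/def2-TZVP//B3LYP-D3(BJ)/def2-SVP moves the barrier, counted from the reactant at its lowest located minimum, by 0.2 kcal/mol, which counts as about the same.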